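All right, we have two bonds to make, and we put them on the board for one member of the family, the ethylthio one: `CCS/[CH:4]=[CH:6]/[CH:7]=[CH2:5].O=[N+]([O-])[C:3]#[C:9]C(F)(F)F>>CCS[C@@H:4]1[CH:6]=[CH:7][CH2:5][C:3]([N+](=O)[O-])=[C:9]1C(F)(F)F`. The bonds that form are C5-C3 and C4-C9, and as drawn no bond breaks. Let us take the two partners apart. The diene is `[CH2:5]=[CH:7]/[CH:6]=[CH:4]/SCC`, with C4 and C6 joined by a double bond, C7 and C5 joined by another, and C5 a methylene end. The alkyne is `O=[N+]([O-])[C:3]#[C:9]C(F)(F)F`, where C3 carries the nitro group and C9 carries the trifluoromethyl group. The two new bonds are different as drawn: C5-C3 joins the methylene end to the carbon with the nitro group, and C4-C9 joins the substituted end to the carbon with the trifluoromethyl group.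

The drawing changes around them as well. C6-C4 drops to a single bond, C5-C7 drops to a single bond, and C7-C6 rises to a double bond. C3-C9 is drawn triple on the left and double on the right. The product is `CCS[C@@H:4]1[CH:6]=[CH:7][CH2:5][C:3]([N+](=O)[O-])=[C:9]1C(F)(F)F`, a six-membered ring running through C4, C6, C7, C5, C3 and C9, with the ethylthio group on C4. At the transition state the reacting atoms form a ring of six atoms in all twelve members.

What differs from member to member? Only the group on C4. One molecule serves as the alkyne in all twelve. The varied group sits directly on one end of the diene, on the carbon that takes up the C4-C9 bond, and C5, the other end, carries hydrogens alone in every member.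

We can sort the twelve by the atom that ties the group to C4. Sulfur does it in the ethylthio, phenylthio and methylthio members, and beyond the sulfur we have a methylene carbon, a phenyl ring or a methyl carbon; the phenylthio diene is `C=C/C=C/Sc1ccccc1`. Bromine does it in the bromo member, `C=C/C=C/Br`. Carbon does it in the cyclopropyl, cyano and methyl members, where that carbon belongs to a three-membered ring, carries a triple bond to nitrogen, or carries three hydrogens. Oxygen does it in the acetoxy and methoxy members, and it leads on to a carbonyl carbon in the one and to a methyl group in the other. Nitrogen does it in the nitro member, `C=C/C=C/[N+](=O)[O-]`, where it is formally positive and carries two oxygens, and in the methoxycarbonylamino member, where it bears a hydrogen and a carbonyl carbon. Boron does it in the dimethoxyboryl member, `C=C/C=C/B(OC)OC`, with two oxygens on the boron.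

How high are the barriers? Here the level is ωB97M-V/def2-TZVP//B3LYP-D3(BJ)/def2-SVP in the gas phase, energies are told in electronic energy and a barrier is measured from the separated molecules, save where something else is named. We set the members side by side in pairs, beginning with two of the sulfur members: the barrier in electronic energy above the separated molecules at ωB97M-V/def2-TZVP//B3LYP-D3(BJ)/def2-SVP in the gas phase for the ethylthio member, 7.9 kcal/mol, and that for the phenylthio member, 8.3 kcal/mol, are about the same. Next the bromo member meets the cyclopropyl member: the barrier in electronic energy above the separated molecules at ωB97M-V/def2-TZVP//B3LYP-D3(BJ)/def2-SVP in the gas phase for the cyclopropyl member, 8.1 kcal/mol, is lower than that for the bromo member, 11.6 kcal/mol. The acetoxy member stands beside the nitro member: the barrier in electronic energy above the separated molecules at ωB97M-V/def2-TZVP//B3LYP-D3(BJ)/def2-SVP in the gas phase for the nitro member, 14.1 kcal/mol, is higher than that for the acetoxy member, 7.5 kcal/mol. On the board next go the cyano and dimethoxyboryl members: the barrier in electronic energy above the separated molecules at ωB97M-V/def2-TZVP//B3LYP-D3(BJ)/def2-SVP in the gas phase for the dimethoxyboryl member, 8.1 kcal/mol, is lower than that for the cyano member, 13.4 kcal/mol. The third sulfur member pairs with the methyl member: the barrier in electronic energy above the separated molecules at ωB97M-V/def2-TZVP//B3LYP-D3(BJ)/def2-SVP in the gas phase for the methylthio member, 6.7 kcal/mol, is lower than that for the methyl member, 8.5 kcal/mol. Our final pair has oxygen and nitrogen on C4: the barrier in electronic energy above the separated molecules at ωB97M-V/def2-TZVP//B3LYP-D3(BJ)/def2-SVP in the gas phase for the methoxy member, 6.7 kcal/mol, and that for the methoxycarbonylamino member, 5.9 kcal/mol, are about the same. The twelve span a range of 8.2 kcal/mol between the lowest and the highest value of the barrier in electronic energy above the separated molecules at ωB97M-V/def2-TZVP//B3LYP-D3(BJ)/def2-SVP in the gas phase in the series.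

Which other quantity changes from member to member along with the barrier? We take one at a time, and we start with the two ends of the equation. For the twelve, in rising order of the reaction energy in electronic energy between the separate, relaxed molecules of the two sides at ωB97M-V/def2-TZVP//B3LYP-D3(BJ)/def2-SVP in the gas phase: the phenylthio member, -87.8 kcal/mol; the methylthio member, -85.8 kcal/mol; the bromo member, -84.7 kcal/mol, and the dimethoxyboryl member, -84.7 kcal/mol, and the methyl member, -84.7 kcal/mol, and the acetoxy member, -84.2 kcal/mol, and the cyclopropyl member, -84.2 kcal/mol, and the ethylthio member, -83.9 kcal/mol, about the same; the nitro member, -81.0 kcal/mol, and the methoxy member, -80.6 kcal/mol, and the methoxycarbonylamino member, -80.6 kcal/mol, about the same; the cyano member, -77.6 kcal/mol. Does the reaction energy go along with the barrier here?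

Among the twelve members, in twenty-four of the thirty-eight pairs that differ in both, the lower barrier in electronic energy above the separated molecules at ωB97M-V/def2-TZVP//B3LYP-D3(BJ)/def2-SVP in the gas phase goes with the lower reaction energy between the separate, relaxed molecules of the two sides, in the other fourteen with the higher: the two do not go one way together; in seven further pairs the barrier differs though the reaction energy does not.

We turn to the saddle point itself and the two forming bonds. One more convention goes on the board: the charges are IAO charges and the bond orders are of Wiberg's kind, in the IAO basis, at B3LYP-D3(BJ)/def2-SVP. How far along the path does the saddle point lie? The transition state is early in all twelve members. The dimethoxyboryl member has a fact of its own: C5-C3 and C4-C9 are about equally far along at the transition state of the dimethoxyboryl member.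

C4 carries the varied group. The distance to read across the twelve is C4-C9. Among the sulfur members we find C4-C9 measuring 2.69 Å at the transition state of the ethylthio member, C4-C9 measuring 2.72 Å at the transition state of the phenylthio member and C4-C9 measuring 2.69 Å at the transition state of the methylthio member. The next three on the board are C4-C9 measuring 2.60 Å at the transition state of the bromo member, C4-C9 measuring 2.61 Å at the transition state of the cyclopropyl member and C4-C9 measuring 2.57 Å at the transition state of the acetoxy member. Then come C4-C9 measuring 2.49 Å at the transition state of the nitro member, C4-C9 measuring 2.53 Å at the transition state of the cyano member and C4-C9 measuring 2.51 Å at the transition state of the dimethoxyboryl member. The remaining three are C4-C9 measuring 2.58 Å at the transition state of the methyl member, C4-C9 measuring 2.63 Å at the transition state of the methoxy member and C4-C9 measuring 2.64 Å at the transition state of the methoxycarbonylamino member. Does the C4-C9 distance at the transition state go along with the barrier?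

Among the twelve members, in thirty of the thirty-five pairs that differ in both, the lower barrier in electronic energy above the separated molecules at ωB97M-V/def2-TZVP//B3LYP-D3(BJ)/def2-SVP in the gas phase goes with the longer C4-C9 distance at the transition state, in the other five with the shorter; in ten further pairs the barrier differs though that distance does not.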